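How close do the two reacting carbons come when this radical closes its ring, and how high does the barrier lie?

Take the drawing first: `N1(C)c2nc(ncc2CN(c2c(ccc([c:3]2)N(C(c2cccc(C(F)(F)F)c2)=O)C[CH:6]=[CH2:4])C)C1)Nc1n(nc(C)c1)C>>C(F)(F)(c1cccc(C(=O)N2C[CH:6][CH2:4][c:3]3c(c(C)ccc32)N2CN(C)c3nc(ncc3C2)Nc2cc(nn2C)C)c1)F`

C3 is the ring carbon that carries the unpaired electron. One of its neighbours in the ring bears the amide nitrogen, and the other bears a nitrogen of the fused ring system. The amide nitrogen also carries the carbonyl group, which links it to the ring with the trifluoromethyl group, and it carries the allyl group. In that allyl group, C6 is the inner alkene carbon and C4 is the methylene end.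

The change drawn is a closure of a six-membered ring by an aryl radical at an allyl group.

Comparing the two drawings, C4-C3 forms and C4-C6 falls to a single bond. In the product, C6 carries the unpaired electron. Two questions are open. How close are C4 and C3 in the transition structure? And how does C4-C6 look there beside the same bond in the reactant and the product?

The computed saddle point has C4-C3 measuring 2.28 Å in the transition state, and the new bond in the product appears as C4-C3 at 1.51 Å at the path's end. For the other bond, the calculation shows a C4-C6 length of 1.32 Å at the reactant end of the path, C4-C6 at 1.35 Å in the transition structure and C4-C6 at 1.49 Å at the path's end.

How high is the climb, and where does the step finish? For the energies, we need the setting: gas-phase free energy (low modes treated after Grimme, 298 K, 1 atm), with barriers counted from the minimum at the start of the path.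

OrbMol v2 (a neural network potential) produced both energies and geometries.

The ring closure has a barrier that comes to 9.2 kcal/mol. The calculation also assigns the step a reaction energy that comes to -30.2 kcal/mol between the path's two minima. One starting conformer stands behind the barrier. The potential approximates ωB97M-V with def2-TZVPD.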